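How high is the barrier when this copper hydride hands its hydrogen to the alkene? Start with the drawing: `[CuH:1]<-1<-2(<-[P](CCC[P]1(C)C)(C)C)<-[CH2:4]=[CH:2]2Cn1/c(=C\c2ccccc2OC)c([nH]/c(=C\CC)c1=O)=O>>[Cu:1]<-1([CH2:4][CH2:2]Cn2/c(=C\c3c(cccc3)OC)c([nH]/c(=C\CC)c2=O)=O)<-[P](C)(C)CCC[P]1(C)C`. The change drawn is an insertion of an alkene into a copper-hydrogen bond that leaves copper on the end carbon. An arrow in the drawing marks a ligand atom that lends electrons to the metal, and arrows from neighbouring carbons stand for one side-on hold. Look first at what sits on the metal: Cu1 carries the hydrogen H1, the alkene C2-C4 and one chelate. The ligands on Cu1 at the start include bis(dimethylphosphino)propane. The alkene belongs to an allyl group on a ring nitrogen of a six-membered ring with two amide carbonyls, and that ring also holds a methoxybenzylidene group and a propylidene group. Those groups stay untouched in both forms of the drawing, and the moving atoms are all around the metal. In the drawing C2-H1 forms, and Cu1-H1 and Cu1-C2 break. OrbMol v2 (a neural network potential) yielded the geometries and energies; the potential was trained to reproduce ωB97M-V/def2-TZVPD, and a small network, taught at that level on copper hydride insertions that leave copper on the inner carbon and on like steps at other metals, but on none that leave copper on the end carbon, corrected both geometries and energies.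

The drawing leaves some matters open. Which spin state does the complex take? The complex was taken as a singlet throughout. What of the alkene going the other way round? The direction of addition was set by the drawing and not found by the calculation, and the direction with Cu1 on C2 is not told here. Does the hydride have another target in the molecule? Whether the hydride would take another group of the molecule first was not examined.

Now the shape, taking the metal first. Cu1-H1 runs from 1.59 Å at the start to 1.61 Å at the saddle point. Cu1-C2 passes from 2.16 Å at the start to 2.12 Å in the transition state. The new bond and the alkene come next. C2-H1 measures 1.64 Å in the transition state. At the start C2-C4 is 1.36 Å, at the transition state 1.42 Å. The drawing of the end gives the connections: Cu1 holds C4 and both phosphorus atoms, and C2 carries the former H1. No bond lengths are given for the end, as too few were checked.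

Then the energies, which answer the opening question. Counting starts at the starting form, with gas-phase electronic energy. The insertion faces a barrier of 7.9 kcal/mol. The barrier rests on a single initial conformer. The step ends 18.4 kcal/mol below its start. Does the energy count the vibration of the travelling atom? Electronic energies hold no zero-point energy, and a hydrogen moves in this step. And where does this stand within the catalysis? This is one step of the cycle, from a complex taken as formed.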